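What sits on the reacting atoms, and what has to be known about them? The step as drawn is `COC(=O)c1cccc[c:7]1[O:3][C:1](C)=[S:6]>>COC(=O)c1cccc[c:7]1[S:6][C:1](C)=[O:3]`. On the left, C7 is a carbon of a benzene ring, and the ring carbon next to it carries a methyl ester group. O3 links C7 to C1, C1 carries a methyl group, and S6 is double-bonded to C1 and bonded to nothing else. On the right, S6 stands on C7, and O3 is the doubly bonded atom on C1.

The step drawn here, read from left to right, is a 1,3 shift of an aryl group from oxygen to sulfur in O-aryl thiono compounds.

Reading the two sides against each other, the C7-S6 bond forms and the C7-O3 bond breaks. In the same step, O3-C1 rises to a double bond and C1-S6 drops to a single bond. The drawing says nothing about energy, and a barrier is always a barrier at some level. A sceptic therefore asks for the level at once. The saddle point and the minima on both sides were optimised at B3LYP-D3(BJ)/def2-SVP in the gas phase, and every other level here is a single point on those geometries. The level is B3LYP-D3(BJ)/def2-SVP in the gas phase, the energies are given in electronic energy and a barrier is counted from the reactant at its lowest located minimum, unless something else is named. How far does the barrier differ from level to level, for this one saddle point? Which way does each change of level go, and by how much?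

The test begins with B3LYP/6-31G(d), and the question is what going there does. In electronic energy in the gas phase, the change from B3LYP-D3(BJ)/def2-SVP to B3LYP/6-31G(d)//B3LYP-D3(BJ)/def2-SVP moves the barrier, counted from the reactant at its lowest located minimum, by 0.0 kcal/mol: the two values count as about the same. What does M06-2X/6-31G(d) do, on the same geometries? In electronic energy in the gas phase, the change from B3LYP-D3(BJ)/def2-SVP to M06-2X/6-31G(d)//B3LYP-D3(BJ)/def2-SVP raises the barrier, counted from the reactant at its lowest located minimum, by 5.2 kcal/mol. And M06-2X/def2-TZVP, on those geometries again? In electronic energy in the gas phase, the change from B3LYP-D3(BJ)/def2-SVP to M06-2X/def2-TZVP//B3LYP-D3(BJ)/def2-SVP raises the barrier, counted from the reactant at its lowest located minimum, by 3.9 kcal/mol.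

Shifts leave the values themselves open. What does the barrier come to at each level? Level after level on the same structures (the saddle point and the minima on both sides, from B3LYP-D3(BJ)/def2-SVP), the barrier in electronic energy above the reactant at its lowest located minimum in the gas phase reads 39.2 kcal/mol at B3LYP-D3(BJ)/def2-SVP, 39.2 kcal/mol at B3LYP/6-31G(d), 44.4 kcal/mol at M06-2X/6-31G(d) and 43.1 kcal/mol at M06-2X/def2-TZVP.

One question remains, at the other end of the path: where does the product stand against the reactant? At the geometry's own level, the calculation has a reaction energy of -9.0 kcal/mol between the reactant and the product, each at its lowest located minimum, in electronic energy at B3LYP-D3(BJ)/def2-SVP in the gas phase. Taking the single points in the same order, there is a reaction energy of -7.6 kcal/mol between the reactant and the product, each at its lowest located minimum, in electronic energy at B3LYP/6-31G(d)//B3LYP-D3(BJ)/def2-SVP in the gas phase. Next stands a reaction energy of -6.5 kcal/mol between the reactant and the product, each at its lowest located minimum, in electronic energy at M06-2X/6-31G(d)//B3LYP-D3(BJ)/def2-SVP in the gas phase. The last of the series is a reaction energy of -9.3 kcal/mol between the reactant and the product, each at its lowest located minimum, in electronic energy at M06-2X/def2-TZVP//B3LYP-D3(BJ)/def2-SVP in the gas phase.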